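In `COC[NH2+:9][BH3-:1].C/[CH:8]=[N:5]/C>>COC[NH:9][BH2:1].C[CH2:8][NH:5]C`, a methoxymethyl group and two hydrogens, one of them H9, sit on N9, and three hydrogens, one of them H1, sit on the neighbouring B1. The step drawn here, read from left to right, is a transfer of two hydrogens from an amine borane to an imine. N9 carries a formal positive charge and B1 a formal negative charge. In the imine, a double bond joins C8 and N5; C8 bears a methyl group and one hydrogen, and N5 bears a methyl group. The bond H9-N9 breaks and H9-N5 forms; B1-H1 breaks and H1-C8 forms; C8-N5 drops to a single bond. New in the products are an amine nitrogen N5 bearing the former H9, a carbon C8 with two hydrogens, the former H1 among them, and a neutral pair N9 and B1, with one hydrogen on N9 and two on B1. In this class two molecules meet at the saddle point; its barriers here are measured from the separated molecules, at B3LYP-D3(BJ)/def2-SVP, on that level's own geometries and harmonic frequencies, each gas ideal at 1 atm, 298.15 K. Zero-point energy, thermal enthalpy and entropy all change on the way up; the first two changes, and minus the temperature times the third, make the electronic barrier a free energy of activation. This step's barrier is 6.6 kcal/mol in electronic energy and 17.5 kcal/mol in free energy: a correction of +10.9 kcal/mol. At the saddle point the two partners travel and tumble as one body; the free motion that is lost shows in the entropy term, +13.2 kcal/mol by itself. Four in five of 84 counted steps of the class show a correction from +9.1 kcal/mol to +11.7 kcal/mol, median +10.3 kcal/mol; this step's correction lies inside that range. The rule to carry over: electronic barrier plus 10.3 kcal/mol gives the barrier in free energy, within 1.4 kcal/mol for at least four in five counted steps. The rule's answer for this step is 16.9 kcal/mol, the calculated barrier 17.5 kcal/mol; they part by 0.6 kcal/mol: inside the margin. This step's electronic barrier is better taken from ωB97M-V/def2-TZVP, which on the same geometries gives 14.2 kcal/mol.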